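`COC(=O)OC(C)(C)[C:2]#[CH:9].C[S:7][OH:6]>>COC(=O)OC(C)(C)/[CH:2]=[CH:9]/[S@:7](C)=[O:6]`

`CC(C)(c1cccc(Cl)c1)[C:2]#[CH:9].C[S:7][OH:6]>>CC(C)(c1cccc(Cl)c1)/[CH:2]=[CH:9]/[S@:7](C)=[O:6]`

Taken from left to right as drawn, the one reaction is a syn addition of a sulfenic acid to an alkyne over five centres, giving the vinyl sulfoxide and so is the other.

The single change between the two structures is one group: the methoxycarbonyloxy member carries a methoxycarbonyloxy group where the 3-chlorophenyl member carries a 3-chlorophenyl group. Two molecules stand on the left-hand side of each reaction. One is a terminal alkyne in which a triple bond joins C2 and C9; C9 is the end carbon, and C2 is bonded to a carbon bearing two methyl groups. The other, the same in both members, is the sulfenic acid, in which S7 bears a methyl group and is bonded to O6, and O6 is bonded to H6. One molecule, the vinyl sulfoxide, stands on the right-hand side. It has two bonds that the left-hand side lacks, C2-H6 and C9-S7, and O6-H6 is gone. C2-C9 is drawn as a double bond here, and O6 is bonded to S7 alone, also by a double bond as drawn. On both sides, the changed group is attached to the carbon bearing the two methyl groups: through an oxygen atom in the methoxycarbonyloxy member and through a ring carbon in the 3-chlorophenyl member. One carbon atom separates the group from C2 on each side of the reaction.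

A difference of 1.0 kcal/mol or less is too close to call; above that, the lower reaction energy is the more negative or less positive one; the reaction energies compared are electronic ones, from the single level B3LYP-D3(BJ)/def2-SVP; reactants and products keep their gas-phase structures, and the solvent model is applied to these in a single-point calculation; for both members the reaction energy is taken between the separate, relaxed molecules of the two sides, right-hand side less left-hand side. The methoxycarbonyloxy member has a reaction energy of -29.5 kcal/mol in the gas phase, the 3-chlorophenyl member one of -26.5 kcal/mol, so that the methoxycarbonyloxy member lies 3.0 kcal/mol lower. In a conductor-like polarizable continuum model of acetonitrile the methoxycarbonyloxy member shows a reaction energy of -28.2 kcal/mol, the 3-chlorophenyl member one of -26.7 kcal/mol; the difference comes to 1.5 kcal/mol, and the lower value belongs to the methoxycarbonyloxy member. Subtracting the methoxycarbonyloxy member's reaction energy from the 3-chlorophenyl member's gives the energy of a formal exchange: the 3-chlorophenyl member's reaction forwards, the methoxycarbonyloxy member's backwards. As the medium changes, the methoxycarbonyloxy member's reaction energy shifts by +1.3 kcal/mol, the 3-chlorophenyl member's by -0.2 kcal/mol; that takes the difference from +3.0 kcal/mol to +1.5 kcal/mol: a change of 1.5 kcal/mol. From 172 reactions of this class 217 pairs were formed and counted: by size, reaction energies shift by 0.7 kcal/mol in the median and differences change by 0.5 kcal/mol; eight in ten differences change by no more than 0.9 kcal/mol; ranking is possible in the gas phase for 144 pairs: in the conductor-like model of acetonitrile the ranking comes out the same in 133, opposite in none, too close to call in 11; that count includes this pair. In the case of one more pair from this class, take the difference in the conductor-like model of acetonitrile to be its value in the gas phase: within 0.9 kcal/mol of that value eight times out of ten; the ranking is kept in 133 of 144 ranked pairs; single reaction energies are shifted more, but less than twice as much: 0.7 kcal/mol against 0.5 kcal/mol in the median; agreement between the two settings is counted; the accuracy of the continuum model is a separate matter. Carried over unchanged, this pair's difference would be off by 1.5 kcal/mol, outside the 0.9 kcal/mol allowed; and the methoxycarbonyloxy member keeps the lower reaction energy from the gas phase to the conductor-like model of acetonitrile.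

How often such an estimate holds was counted on some computed cases of the class; for further cases it may hold less often.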